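Student: What barrier does this step have, and where does it stand among the steps of its class: `FC(F)(F)[C:8]#[N+:2][S-:7].CN(C)C(=O)[C:4]#[N:3]>>CN(C)C(=O)[c:4]1[s:7][n:2][c:8](C(F)(F)F)[n:3]1`?

Tutor: Two bonds have to be made, C8-N3 and S7-C4, and no bond breaks. The step drawn here, read from left to right, is a 1,3-dipolar cycloaddition of a nitrile sulfide to a nitrile. The nitrile sulfide holds the formal charges: N2 carries the positive one, S7 the negative one, and these two atoms are bonded to each other. N2 is triply bonded to C8, and C8 bears the trifluoromethyl group. In the nitrile, C4 is triply bonded to N3, and C4 bears the carbonyl carbon of the dimethylamide group. C8-N2 and N3-C4 are triple bonds on the left of the arrow and ring bonds on the right. What is new in the product is an uncharged five-membered ring, in which C8 now bears N3 beside N2 and its trifluoromethyl group, and C4 bears S7 beside N3 and its dimethylamide group.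

Barriers from the separated molecules, in electronic energy, in the gas phase, on geometries optimised at B3LYP-D3(BJ)/def2-SVP. The barrier of this step: 2.5 kcal/mol at B3LYP-D3(BJ)/def2-SVP; 4.8 kcal/mol at ωB97M-V/def2-TZVP; the move, +2.3 kcal/mol. Its class, 35 steps computed alike, has a median of +3.6 kcal/mol for that change, with eight of ten from +2.7 kcal/mol to +4.1 kcal/mol: this step lies under the lower end of that span. Take the barrier at B3LYP-D3(BJ)/def2-SVP of a next step computed alike and add the median of its class; the barrier at ωB97M-V/def2-TZVP should lie within 0.9 kcal/mol of that: eight of ten or more of the counted steps lay inside. With nothing added this step's barriers at B3LYP-D3(BJ)/def2-SVP and at ωB97M-V/def2-TZVP lie 2.3 kcal/mol apart; once the median is added the distance is 1.3 kcal/mol (the sum: 6.1 kcal/mol): outside the allowance. The 35 steps counted include this step.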